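`[CH:5]#[N+:1][S-:6].CC(C)[C:8]1=[CH:7]CCC1>>CC(C)[C@@:8]12CCC[C@@H:7]1[S:6][N:1]=[CH:5]2`

`[CH:5]#[N+:1][S-:6].c1ccc([C:8]2=[CH:7]CCC2)nc1>>c1ccc([C@:8]23CCC[C@H:7]2[S:6][N:1]=[CH:5]3)nc1`

Taken from left to right as drawn, each of the two reactions is a 1,3-dipolar cycloaddition of a nitrile sulfide to an alkene.

The single change between the two structures: the isopropyl member has an isopropyl group on C8, the 2-pyridyl member a 2-pyridyl group there. Note to self, the nitrile sulfide on the left is common to both: C5 carries one hydrogen and a triple bond to N1, and N1 is bonded to S6, with a formal plus on N1 and a formal minus on S6. Its partner on the left is a five-membered carbon ring with a C8-C7 double bond; C7 carries a hydrogen, C8 the varied group. The right-hand side is one uncharged molecule with two fused five-membered rings. Two bonds are new there, C5-C8 and S6-C7, and they close a ring through C5, N1, S6, C7 and C8. No bond is gone outright. C5-N1 is drawn triple on the left, double on the right; C8-C7 drops to a single bond and becomes the shared edge of the two rings. The varied group sits directly on C8, an atom whose bonds change, on both sides. The isopropyl group is attached through the carbon bearing its two methyls, the 2-pyridyl group through the ring carbon next to its ring nitrogen.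

The structures of reactants and products were optimised once, at B3LYP-D3(BJ)/def2-SVP, and their harmonic frequencies come from that level too; one definition serves both members: right-hand side less left-hand side, taken between the separate, relaxed molecules of the two sides; the level B3LYP-D3(BJ)/def2-SVP and the gas phase are common to the four reaction energies; two reaction energies within 1.0 kcal/mol of each other are too close to call; otherwise the more negative one is named as the lower; a molecule's zero-point-corrected energy takes in, beside the electronic energy, the energy that its harmonic vibrations keep at absolute zero. Taken in electronic energy, the reaction energy is -47.4 kcal/mol in the isopropyl member's case and -44.9 kcal/mol in the 2-pyridyl member's: a difference of 2.5 kcal/mol, and the isopropyl member lies lower. For the reaction energy in the zero-point-corrected energy the calculation returns -42.7 kcal/mol for the isopropyl member and -40.4 kcal/mol for the 2-pyridyl member, so that the isopropyl member lies 2.3 kcal/mol lower. The difference, the 2-pyridyl member's reaction energy less the isopropyl member's, is what a formal exchange would cost or give: the 2-pyridyl member's reaction forwards together with the isopropyl member's backwards. The shifts from electronic energy to the zero-point-corrected energy are +4.7 kcal/mol (the isopropyl member) and +4.5 kcal/mol (the 2-pyridyl member); the difference between the two changes by 0.2 kcal/mol, from +2.5 kcal/mol to +2.3 kcal/mol. In this class, where 1,143 pairs of 638 reactions are counted, a pair's difference changes by a median of 0.3 kcal/mol, against 3.8 kcal/mol for a reaction energy alone, both as sizes; in eight pairs out of ten the change is 0.7 kcal/mol or less; of 887 pairs with a lower member in electronic energy, that member is still the lower in the zero-point-corrected energy in 841, the other one in none, and the call is too close in 46; the pairs counted for the class include this pair. If a pair is a new one of this class, the difference in the zero-point-corrected energy can be put equal to the one in electronic energy, a rule that is off by 0.7 kcal/mol or less eight times out of ten; in 841 of the 887 ranked pairs the lower member stays the same; single reaction energies are shifted at least twice as much, 3.8 kcal/mol against 0.3 kcal/mol in the median; the accuracy of the harmonic treatment is not what these counts test. This pair: a change of 0.2 kcal/mol in the difference, within the 0.7 kcal/mol that covers eight pairs in ten; in electronic energy as in the zero-point-corrected energy, the lower reaction energy belongs to the isopropyl member.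

How often such an estimate holds was counted on some computed cases of the class; for further cases it may hold less often.

With the geometries unchanged, a better level, ωB97M-V/def2-TZVP, gives electronic reaction energies of -54.5 kcal/mol for the isopropyl member and -52.8 kcal/mol for the 2-pyridyl member.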